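Bonds in play in `CC(C)[CH:6]=[C:1]=O.O=[C:4]=[CH:2]Br>>CC(C)[C@H:6]1[C:1](=O)[C@H:2](Br)[C:4]1=O`: C6-C4 forms, C1-C2 forms, C6-C1 drops to a single bond and C2-C4 drops to a single bond. The step drawn here, read from left to right, is a [2+2] cycloaddition of two ketenes to a cyclobutane-1,3-dione.

Nothing is broken outright in this drawing; both partners stay whole and end up in one molecule. The left partner, `CC(C)[CH:6]=[C:1]=O`, is isopropylketene. C1 is the central carbon of its cumulated unit, double-bonded to C6 on one side and to its oxygen on the other. C6 is the terminal carbon, and it bears one hydrogen and the isopropyl group. The right partner, `O=[C:4]=[CH:2]Br`, is bromoketene. C4 is its central carbon, double-bonded to C2 and to its oxygen. C2 is the terminal carbon, and it bears one hydrogen and the bromine.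

Worth keeping straight for later: the pairing of atoms is crossed. C6, the terminal carbon of isopropylketene, bonds to C4, the central carbon of bromoketene. C1, the central carbon of isopropylketene, bonds to C2, the terminal carbon of bromoketene. Each new bond therefore joins a terminal carbon to a central carbon.

The product, `CC(C)[C@H:6]1[C:1](=O)[C@H:2](Br)[C:4]1=O`, has a new four-membered all-carbon ring, running C6, C1, C2, C4 and back to C6. The two carbonyl groups, at C1 and C4, stand opposite each other across it. C6 now bears the isopropyl group and one hydrogen, C2 the bromine and one hydrogen, and both are drawn as stereocentres.

Barriers from the separated molecules, in electronic energy, in the gas phase, on geometries optimised at B3LYP-D3(BJ)/def2-SVP. -0.7 kcal/mol: by so much this step's barrier moves from M06-2X/def2-TZVP, 11.6 kcal/mol, to ωB97M-V/def2-TZVP, 10.9 kcal/mol. In its class, 99 steps computed alike, the same change comes to -0.4 kcal/mol in the median and to between -1.3 kcal/mol and +0.2 kcal/mol in eight of ten: this step lies inside that span. Between M06-2X/def2-TZVP and ωB97M-V/def2-TZVP the class's median move is small, -0.4 kcal/mol: on a next step of this class computed alike it is the allowance that counts: 0.9 kcal/mol around the barrier at M06-2X/def2-TZVP with the median added, as in eight of ten or more of these steps. For this step the sum is 11.2 kcal/mol and the barrier at ωB97M-V/def2-TZVP 10.9 kcal/mol: 0.3 kcal/mol apart, within the allowance; with nothing added the two barriers lie 0.7 kcal/mol apart; this step is itself among the 99 steps counted.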